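Start with what the two paths share, because you can read that straight off the drawings. You have one alkyne, `CC(C)(C1CC1)[C:7]#[CH:2]`, and one small sulfur compound, `C[S:8][OH:1]`. Look at the alkyne. Its triple bond runs between C2 and C7, and C2 still carries its own hydrogen. C7 is bonded to a carbon that holds two methyl groups and a three-membered ring. Now look at the partner. S8 holds a methyl group and O1, and O1 holds H1. What happens to that partner? On both paths O1-H1 breaks, H1 moves onto one carbon of the triple bond and S8 bonds to the other, all in the same step. Two bonds form and one breaks. Sulfur keeps its methyl group and its oxygen, and the link between them is drawn double in both products. The triple bond between C2 and C7 ends up as a double bond.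

Where, then, is the fork? It lies in which carbon receives which atom. One path is drawn as `CC(C)(C1CC1)[C:7]#[CH:2].C[S:8][OH:1]>>CC(C)(C1CC1)[C:7](=[CH2:2])[S@:8](C)=[O:1]`. Here C7-S8 forms and C2-H1 forms, and you arrive at `[CH2:2]=[C:7]([S@:8](C)=[O:1])C(C)(C)C1CC1`, where sulfur and the branched group sit on one carbon and the other carbon is a methylene end. Call this the C7 path. The other path is drawn as `CC(C)(C1CC1)[C:7]#[CH:2].C[S:8][OH:1]>>CC(C)(C1CC1)/[CH:7]=[CH:2]/[S@@:8](C)=[O:1]`. Here C2-S8 forms and C7-H1 forms, and you arrive at `C[S@@:8](=[O:1])/[CH:2]=[CH:7]/C(C)(C)C1CC1`, where sulfur and the branched group sit on opposite carbons of the double bond. Call this the C2 path.

Two questions are open. How far have the new bonds come at each transition state? And how high is each barrier?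

You measure progress by bond order, and bond orders are Wiberg bond orders in the IAO basis, at B3LYP-D3(BJ)/def2-SVP. What has the new carbon-sulfur bond done on the C7 path? C7-S8 stands at 45% of its change in bond order at the transition state of the sulfur at more substituted carbon path. And the new bond to hydrogen? C2-H1 stands at 37% of its change in bond order. Now put the same two questions to the C2 path. C2-S8 stands at 45% of its change in bond order at the transition state of the sulfur at less substituted carbon path. C7-H1 stands at 39% of its change in bond order.

On to the barriers, and for those you need the convention: what follows is electronic energy at ωB97M-V/def2-TZVP on geometries from B3LYP-D3(BJ)/def2-SVP in the gas phase, with each barrier counted from the separated molecules, wherever nothing else is named. Set the two transition states side by side, and going from the sulfur at more substituted carbon path to the sulfur at less substituted carbon path raises the barrier in electronic energy above the separated molecules at ωB97M-V/def2-TZVP//B3LYP-D3(BJ)/def2-SVP in the gas phase by 1.6 kcal/mol, from 13.8 kcal/mol to 15.4 kcal/mol. What is the verdict? The sulfur at more substituted carbon path is favoured over the sulfur at less substituted carbon path, of the paths computed.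

What sets the two transition states apart? Begin with the overall progress of the bonds. The two paths are about the same in the mean share of their change in bond order that the three forming and breaking bonds have made, the share of its change in bond order that O1-H1 has made and the synchronicity, all at the transition state. Next, look inside each transition state at the hydrogen in transit, held between the oxygen it is leaving and the carbon it is reaching. How do those two bonds stand against each other? At the transition state of the sulfur at more substituted carbon path, O1-H1 and C2-H1 are about equally far along. O1-H1 and C7-H1 are about equally far along at the transition state of the sulfur at less substituted carbon path.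

Now go past the transition states to the two products you drew at the start. How do they compare? The reaction energy in electronic energy between the separate, relaxed molecules of the two sides at ωB97M-V/def2-TZVP//B3LYP-D3(BJ)/def2-SVP in the gas phase on the sulfur at less substituted carbon path, -30.1 kcal/mol, is lower than that on the sulfur at more substituted carbon path, -27.1 kcal/mol.

One check remains for you: how far does the barrier gap hang on the method? Set this beside the figures you already have: the barrier in electronic energy above the separated molecules at B3LYP-D3(BJ)/def2-SVP in the gas phase on the sulfur at less substituted carbon path, 8.7 kcal/mol, is higher than that on the sulfur at more substituted carbon path, 7.4 kcal/mol.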